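I begin with the drawing. `CC[S:6]C.Fc1cc(F)cc([C:9](=[O:5])[O:2][OH:3])c1>>CC[S@:6](C)=[O:3].Fc1cc(F)cc([C:9]([OH:5])=[O:2])c1`

On the left, S6 carries an ethyl group and a methyl group. It has no oxygen yet. In the other molecule, C9 stands on a six-membered ring, and the ring has a fluorine atom at each of the two meta positions relative to C9. C9 is double-bonded to O5 and single-bonded to O2. O2 is joined to O3, and O3 carries H3. I read that chain once more: C9, O2, O3, H3.

The step drawn here, read from left to right, is an oxidation of a sulfide or thiophene at sulfur by a peracid.

Now I read the right side. S6 keeps its ethyl and methyl groups and now carries O3. The ring and its two fluorine atoms stand unchanged. O5 now carries the former H3, and O2 is the oxygen double-bonded to C9. Reading across, S6-O3 forms and H3-O5 forms. O3-H3 breaks and O3-O2 breaks. Two bonds form and two break. C9-O5 drops to a single bond. O2-C9 rises to a double bond.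

I fix my terms now. Unless something else is named, an energy here is an electronic energy at B3LYP-D3(BJ)/def2-SVP in the gas phase, and a barrier is counted from the complex of the two partners. The charges are IAO charges and the bond orders are of Wiberg's kind, in the IAO basis.

I commit to S6 and O3 as the atoms to watch, with H3 and O5 beside them. In the calculation, 25% into the stretch of the path in which the bonds change, the electronic energy at B3LYP-D3(BJ)/def2-SVP in the gas phase stands at 12.3 kcal/mol above the complex of the two partners; S6-O3 is 2.30 Å long (bond order 0.32), H3-O5 is 1.75 Å long (0.11), O3-H3 is 0.99 Å long (0.75), O3-O2 is 1.70 Å long (0.64).

Where does the transition state lie? The transition state comes at 33% of the stretch of the path in which the bonds change. How high does the path stand there? The calculation gives a barrier in electronic energy above the complex of the two partners at B3LYP-D3(BJ)/def2-SVP in the gas phase that comes to 12.6 kcal/mol. Beside it stands a barrier in electronic energy above the complex of the two partners at ωB97M-V/def2-TZVP//B3LYP-D3(BJ)/def2-SVP in the gas phase that comes to 18.7 kcal/mol.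

How far have the bond changes come at that saddle point? Judged by how far the bond changes have come, the transition state is early. And how do O3-O2 and O3-H3 compare there? O3-O2 is further along than O3-H3 at the transition state.

Next I take the whole path. Do the bonds change together or one after the other? Along the path O3-H3 lags behind O3-O2. What about S6-O3 and O3-H3? Along the path S6-O3 changes before O3-H3. H3 has to leave O3 and reach O5. Do H3-O5 and O3-H3 go as a pair? Along the path H3-O5 and O3-H3 change together. At what point does each of the two heavy-atom bonds at O3 make its change? O3-O2 reaches half of its change at 39% of the stretch of the path in which the bonds change, and S6-O3 reaches half of its change at 49% of that stretch. I write down the overall shape. Along the path the bonds change in one stage.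

I go back to S6 and O3 for one more look. Along the computed path, 49% into the stretch of the path in which the bonds change, the electronic energy at B3LYP-D3(BJ)/def2-SVP in the gas phase stands at 11.1 kcal/mol above the complex of the two partners; S6-O3 is 2.04 Å long (bond order 0.59), H3-O5 is 1.70 Å long (0.14), O3-H3 is 1.01 Å long (0.72), O3-O2 is 1.94 Å long (0.37). At 49% of that stretch the path is not yet at its end: the energy there lies 55.3 kcal/mol above the minimum at the product end of the path. For the step as computed I have a reaction energy in electronic energy between the minima at the two ends of the path at B3LYP-D3(BJ)/def2-SVP in the gas phase that comes to -44.2 kcal/mol. The def2-SVP basis is too small for the bonds of oxidised sulfur. B3LYP-D3(BJ)/def2-SVP puts this step's reaction energy too high: on the same geometries ωB97M-V/def2-TZVP gives -55.0 kcal/mol.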